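The groups at the reacting atoms can be read directly from the drawing: `Fc1ccccc1[N+:4]([CH-:3][CH:7]=[CH2:9])=[CH2:6]>>Fc1ccccc1[N:4]1[CH:3]=[CH:7][CH2:9][CH2:6]1`. On the left, N4 carries three substituents: a fluorophenyl group, the methylene carbon C6 and the carbon C3. The fluorine stands on the benzene ring, at the position next to the ring carbon bonded to N4. C6 bears two hydrogens and is drawn with a double bond to N4, which holds the formal positive charge. C3 bears one hydrogen and the formal negative charge, and it is bonded to N4 on one side and to C7 on the other. C7 bears one hydrogen and is joined by a double bond to C9, a methylene end. The five atoms therefore make an open chain, C6, N4, C3, C7, C9, and the only substituent on that chain other than hydrogen is the fluorophenyl group on N4.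

The step drawn here, read from left to right, is a 1,5-electrocyclisation of a C-vinyl azomethine ylide.

The drawn product is neutral and holds a five-membered ring. Going round that ring, the atoms are N4, C3, C7, C9 and C6. One bond forms, C6-C9, and it joins the two methylene ends of the chain. None of the drawn bonds breaks outright, and three others change order. C3-C7 rises to a double bond. N4-C6 drops to a single bond. C7-C9 drops to a single bond. In terms of electron pairs, the lone pair drawn at C3 goes into the new double bond, the pair of the vinyl double bond goes into the new ring bond, and the pair of the carbon-nitrogen double bond goes onto N4. Both formal charges are gone in the product. Every hydrogen stays on its carbon: C3 and C7 each keep one, and C6 and C9 each keep two. The fluorophenyl group stays on N4 on both sides of the arrow, and its fluorine keeps its ring position. The two drawn structures give the connectivity and the formal charges at the ends of the step. The question left is how far C6-C9 has come at the saddle point of the path that joins these two structures.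

Energies are electronic, at B3LYP-D3(BJ)/def2-SVP in the gas phase, counted from the minimum at the reactant end of the path; how far a bond has come means the share made of its change in Wiberg bond order between the path's two ends. 8.7 kcal/mol is the barrier, -42.9 kcal/mol the reaction energy. At the saddle point C6-C9 measures 2.50 Å (bond order 0.43). There the forming bond has come 31% of its way; in its class, 95 steps computed alike, the median is 31% and eight of ten lie between 30% and 33%: this step lies at that median. These steps split at their median reaction energy, -40.9 kcal/mol: the more downhill half has its saddle points at a median of 31%, the other half at 32%: within a point of each other: in this class the two halves do not part; this step is of the more downhill half. From class to class: of the 154 classes computed alike, the third whose median reaction energies are the most downhill (-108.0 kcal/mol to -35.0 kcal/mol) has its classes' saddle points at a median of 26%, the middle third 39%, the third at the uphill end (-10.0 kcal/mol to +38.3 kcal/mol) 51%; this step's class, at -40.9 kcal/mol, is of the first third; for related steps textbooks know this direction, the more downhill the earlier the saddle point, as the Hammond postulate. Within 2 points of the median of this step's class: there lie eight of ten or more of its steps, and so much a next step of the class has to allow for.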